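`CCCc1ccccc1[C:4]1=[CH:7][C:1](=[O:8])[C:3](=[O:2])[O:5]1`

Groups on the reacting atoms as drawn: C4 carries a benzene ring, and that benzene ring has a propyl chain on the carbon next to the one bonded to C4. C7 carries one hydrogen, C1 carries O8 as a carbonyl oxygen, and C3 carries O2 as a carbonyl oxygen. The whole step as drawn: `CCCc1ccccc1[C:4]1=[CH:7][C:1](=[O:8])[C:3](=[O:2])[O:5]1>>CCCc1ccccc1[C:4]([CH:7]=[C:1]=[O:8])=[O:5].[C-:3]#[O+:2]`. The step drawn here, read from left to right, is a loss of carbon monoxide from a furan-2,3-dione to an alpha-oxoketene.

The reactant `CCCc1ccccc1[C:4]1=[CH:7][C:1](=[O:8])[C:3](=[O:2])[O:5]1` holds a ring of five atoms. Going round it from the oxygen: O5, C4, C7, C1, C3, and back to O5. C4 and C7 share the ring's carbon-carbon double bond, and the two carbonyl carbons C1 and C3 are bonded to one another. C3 has three bonded neighbours: O5, C1 and O2. Two bonds break, O5-C3 and C3-C1, and both of them belong to C3. Those two breaks open the ring and release C3 with O2 as a separate molecule. No new connection between atoms appears anywhere in the step.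

In the organic product `CCCc1ccccc1[C:4](=[O:5])[CH:7]=[C:1]=[O:8]`, O5-C4 rises to a double bond, C7-C4 drops to a single bond and C1-C7 rises to a double bond. C4 now bears O5 as a ketone oxygen beside the aryl group, and C1 bears O8 and sits doubly bonded to C7 as the central carbon of a ketene, with C7 keeping its hydrogen. The other product `[C-:3]#[O+:2]` is carbon monoxide, with C3 and O2 joined by a triple bond, a formal negative charge on C3 and a formal positive charge on O2.

On geometries from B3LYP-D3(BJ)/def2-SVP throughout: electronic energies in the gas phase, with barriers from the reactant at its lowest located minimum. This step's barrier is 29.5 kcal/mol at B3LYP/def2-SVP and 28.2 kcal/mol at B3LYP-D3(BJ)/def2-SVP: it moves by -1.3 kcal/mol. Among the 219 steps of its class computed alike the median move is -0.5 kcal/mol; between -1.0 kcal/mol and -0.2 kcal/mol lie eight of ten: this step lies under the lower end of that span. Between B3LYP/def2-SVP and B3LYP-D3(BJ)/def2-SVP the class's median move is small, -0.5 kcal/mol: on a next step of this class computed alike it is the allowance that counts: 0.5 kcal/mol around the barrier at B3LYP/def2-SVP with the median added, as in eight of ten or more of these steps. For this step the sum did not come within the allowance: 29.0 kcal/mol, 0.8 kcal/mol from its barrier at B3LYP-D3(BJ)/def2-SVP.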